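Which bonds change on the way from this alkyne and this sulfenic acid to the product, and what sits at the atoms involved?

Let us go slowly and begin with the groups on the reacting atoms in the drawing: `CCOC(C)(C)[C:3]#[CH:9].C[S:4][OH:5]>>CCOC(C)(C)/[CH:3]=[CH:9]/[S@@:4](C)=[O:5]`. As drawn, from left to right, this step is a syn addition of a sulfenic acid to an alkyne over five centres, giving the vinyl sulfoxide. One starting molecule is a terminal alkyne. Its end carbon, C9, carries a hydrogen of its own, and its inner carbon, C3, is attached to a carbon that holds two methyl groups and an ethoxy group. The other starting molecule is the sulfenic acid, a small molecule with a methyl group on S4 and with H5 on O5. On the right stands a single molecule, the vinyl sulfoxide. Two bonds are new on the product side: C3-H5 forms at the inner alkyne carbon, and C9-S4 forms at the end carbon. One bond is gone: O5-H5 breaks, and the former H5 now stands on C3 in place of O5. The bond C3-C9 is drawn triple on the left and double on the right. The link between S4 and O5 is drawn single on the left and double on the right, and the product's sulfur is drawn with one definite configuration. Across the new double bond, H5 and S4 are drawn on the same side, and the ethoxy-bearing group on C3 stands opposite the sulfur.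

A reaction energy here is the product side's energy less the reactant side's, taken between the separate, relaxed molecules of the two sides; geometries, harmonic frequencies and energies are all computed at B3LYP-D3(BJ)/def2-SVP in the gas phase; the class is one in which two molecules become one; free energies are for ideal gases at 298.15 K, each species at 1 atm. This step's reaction energy: -27.4 kcal/mol in electronic energy, -11.9 kcal/mol in free energy; the correction is +15.5 kcal/mol. By itself the entropy term is +13.5 kcal/mol: of two molecules' translation and rotation only one molecule's is left in the product; beside the entropy term stands +2.0 kcal/mol of zero-point energy and thermal enthalpy. Over 22,021 computed steps of every class in which two molecules become one (up to 28 non-hydrogen atoms), the correction has a median of +18.1 kcal/mol, and four in five lie between +16.1 kcal/mol and +19.7 kcal/mol; without a class to go by, the estimate is the electronic reaction energy plus 18.1 kcal/mol, give or take 2.0 kcal/mol. That margin comes from the classes counted, most of them cycloadditions, and does not hold for every class: many steps that join two molecules add only about 15 kcal/mol. In this one class 289 steps are counted: median correction +15.2 kcal/mol, four fifths of them between +14.0 kcal/mol and +16.5 kcal/mol; this step's own correction lies inside that range. The finer rule puts the reaction energy in free energy of a further step of the class at its electronic reaction energy plus 15.2 kcal/mol, margin 1.3 kcal/mol, that range's farthest reach from its median; a margin here is on the correction alone, not on the reaction energy's own accuracy. The coarser rule, worked on this step, gives -9.3 kcal/mol where the calculation has -11.9 kcal/mol: 2.6 kcal/mol apart, outside the coarser rule's margin of 2.0 kcal/mol. With the class's median instead, -27.4 kcal/mol plus 15.2 kcal/mol makes -12.2 kcal/mol, 0.3 kcal/mol away from the computed -11.9 kcal/mol, inside the class's margin of 1.3 kcal/mol; of the two the class's rule lands nearer.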